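`[CH:2]#[N+:6][CH2-:3].COC[C:1]#[CH:7]>>COC[C:1]1=[CH:7][CH:2]=[N:6][CH2:3]1`

`CC[C:2]#[N+:6][CH2-:3].COC[C:1]#[CH:7]>>CC[C:2]1=[N:6][CH2:3][C:1](COC)=[CH:7]1`

As drawn, from left to right, either reaction is a 1,3-dipolar cycloaddition of a nitrile ylide to an alkyne.

The single change: C2 carries a hydrogen in the hydrogen member and an ethyl group in the ethyl member. Everything else in the two drawings is identical. Each ylide is a three-atom chain: C2 is triple-bonded to N6, which holds the formal positive charge, and N6 is bonded to C3, a methylene end with the formal negative charge. The partner in both members is the same terminal alkyne with an ether in its side chain: C7 is the end carbon with its hydrogen, and C1 carries the methoxymethyl group.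

In both members two bonds form, C2-C7 and C3-C1, and no bond breaks outright as drawn. C7-C1 drops from a triple to a double bond, and the carbon-nitrogen triple bond of the ylide becomes a double bond. The changed group sits directly on a reacting atom, the one that gains the new bond to C7.

Each product is a neutral five-membered ring with one nitrogen. Going round it: C1, C7, C2, N6, C3. The ring keeps a double bond between C7 and C1 and another between C2 and N6, and C3 is now a ring methylene between N6 and C1. The methoxymethyl group stays on C1, and in the ethyl member's product the ethyl group stays on C2.

Electronic energy and the gas phase apply to every barrier here; one set of geometries, from B3LYP-D3(BJ)/def2-SVP, serves both levels; which barrier is the lower is said only for gaps over 1.0 kcal/mol; the zero of both barriers is the separated molecules.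

The barriers at B3LYP-D3(BJ)/def2-SVP are 5.4 kcal/mol for the hydrogen member and 3.7 kcal/mol for the ethyl member, a gap of 1.7 kcal/mol with the ethyl member as the lower.

The hydrogen member comes to a barrier of 6.7 kcal/mol at B3LYP-D3(BJ)/def2-TZVP, the ethyl member to one of 5.2 kcal/mol; the ethyl member's is the lower by 1.5 kcal/mol.

The hydrogen member's barrier moves by +1.3 kcal/mol from B3LYP-D3(BJ)/def2-SVP to B3LYP-D3(BJ)/def2-TZVP, the ethyl member's by +1.5 kcal/mol; the gap between the two, counted as the ethyl member's barrier less the hydrogen member's, changes from -1.7 kcal/mol to -1.5 kcal/mol, by 0.2 kcal/mol.

Across 260 counted pairs of 262 reactions in this class, the median size of a barrier's move is 1.6 kcal/mol, that of a gap's move 0.2 kcal/mol; 0.5 kcal/mol or less is the move of eight gaps in ten; of the 177 pairs with a called gap at B3LYP-D3(BJ)/def2-SVP the order is the same at B3LYP-D3(BJ)/def2-TZVP for 157, the other way round for none and too close to call for 20; this pair is one of those counted.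

Turning to a further pair of the class, take the gap at B3LYP-D3(BJ)/def2-SVP as the estimate of the gap at B3LYP-D3(BJ)/def2-TZVP, usually to within 0.5 kcal/mol; the barriers themselves move at least twice as far: 1.6 kcal/mol in the median against 0.2 kcal/mol; what is counted is what the change of level does to a pair's gap, not the error of either level.

This pair's gap moves by 0.2 kcal/mol, within the allowance of 0.5 kcal/mol; and the order stands: the lower barrier is the ethyl member's at B3LYP-D3(BJ)/def2-SVP and at B3LYP-D3(BJ)/def2-TZVP.

How often such an estimate holds was counted on some computed cases of the class; for further cases it may hold less often.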